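Here is the step as drawn: `CC[C:9](=[CH2:1])[CH:7]=[O:5].C1[CH:3]=[CH:8]1>>CC[C:9]1=[CH:7][O:5][C@@H:8]2C[C@@H:3]2[CH2:1]1`. As drawn, from left to right, this step is a hetero-Diels-Alder reaction of a heterodiene with an alkene. What sits at the reacting atoms? On the left you have two molecules. One is an unsaturated aldehyde: C7 carries one hydrogen and the oxygen O5, and it is joined to C9, which bears an ethyl group and a double bond to the methylene end C1. The other is cyclopropene: C3 and C8 share the double bond, each carries one hydrogen, and a methylene group bridges them. And on the right? You have one bicyclic molecule, in which a ring of six atoms, C1, C3, C8, O5, C7 and C9, shares the C3-C8 edge with the three-membered ring. Which bonds are new? C1-C3 forms and O5-C8 forms. Is any bond gone? None outright. C1-C9, C7-O5 and C3-C8 each drop to a single bond, and C9-C7 rises to a double bond. The geometries come from B3LYP-D3(BJ)/def2-SVP and stay the same at both levels; a reaction energy is the difference between the separate, relaxed molecules of the two sides; the energies are electronic, in the gas phase. For this step the calculation gives a reaction energy of -54.7 kcal/mol at B3LYP-D3(BJ)/def2-SVP and of -47.9 kcal/mol at B3LYP-D3(BJ)/def2-TZVP: a shift of +6.8 kcal/mol. Within the class, over 174 counted steps, shifts run from +6.6 kcal/mol to +7.9 kcal/mol in eight cases of ten, with a median of +7.1 kcal/mol; among those counted, this step lies inside that span. Given a further step of the class, the estimate of the reaction energy at B3LYP-D3(BJ)/def2-TZVP is the value at B3LYP-D3(BJ)/def2-SVP plus 7.1 kcal/mol; the margin is 0.8 kcal/mol (how far the span above reaches from its median); such a margin covers the move from one level to the other and says nothing of the error left at the second. On this step: -54.7 kcal/mol plus 7.1 kcal/mol gives -47.6 kcal/mol, where B3LYP-D3(BJ)/def2-TZVP gives -47.9 kcal/mol, a gap of 0.3 kcal/mol, inside the margin.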